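Two bonds have to be made in `[CH2:5]=[O+:6][O-:4].N#Cc1ccc([CH:2]=[CH2:1])cc1>>N#Cc1ccc([C@H:2]2[CH2:5][O:6][O:4][CH2:1]2)cc1`: C5-C2 and O4-C1. As drawn, from left to right, this step is a 1,3-dipolar cycloaddition of a carbonyl oxide to an alkene. The carbonyl oxide `[CH2:5]=[O+:6][O-:4]` is a chain of three atoms, C5, O6 and O4. C5 is a methylene carbon, with two hydrogens, joined by a double bond to O6. O6 carries the formal positive charge, and O4, at the end of the chain, carries the formal negative charge and has no other partner. The alkene `[CH2:1]=[CH:2]c1ccc(C#N)cc1` is a benzene ring with a cyano group and, para to it, a vinyl group. In the vinyl group, C2 is the carbon attached to the benzene ring, with one hydrogen, and C1 is the methylene end, with two hydrogens. On the product side stands one molecule, `N#Cc1ccc([CH:2]2[CH2:5][O:6][O:4][CH2:1]2)cc1`, with a five-membered ring of C2, C5, O6, O4 and C1. As drawn, no bond breaks outright. C5-O6 drops to a single bond, and C2-C1 drops to a single bond. O6 and O4 are neighbours in the new ring and carry no formal charge there. The benzene ring is attached to C2, the ring atom between the two methylene carbons C5 and C1. A reaction energy is the difference between the separate, relaxed molecules of the two sides; the energies are electronic, in the gas phase; one set of geometries, optimised at B3LYP-D3(BJ)/def2-SVP, serves both levels. This step's reaction energy reads -64.3 kcal/mol at B3LYP-D3(BJ)/def2-SVP and -68.7 kcal/mol at ωB97M-V/def2-TZVP; the shift is -4.4 kcal/mol. In this class, with 241 steps counted, the median shift is -4.2 kcal/mol and eight of ten fall between -5.1 kcal/mol and -3.0 kcal/mol; this step is among those counted and lies inside that span. For a further step in this class, take 4.2 kcal/mol off the value at B3LYP-D3(BJ)/def2-SVP, and the result estimates that step's reaction energy at ωB97M-V/def2-TZVP, give or take 1.2 kcal/mol (how far that span reaches from its median); it is the shift's spread that the margin measures: how near either level comes to the true value is another matter. Applied to this step, the rule turns -64.3 kcal/mol into -68.5 kcal/mol (less 4.2 kcal/mol); at ωB97M-V/def2-TZVP the calculation gives -68.7 kcal/mol, a gap of 0.2 kcal/mol, inside the margin.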